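In `CC[S@:8](=O)[O:7][CH2:1][C:3]#[C:9]C(C)(C)C>>CC[S:8](=O)(=[O:7])[C:9](C(C)(C)C)=[C:3]=[CH2:1]`, the bond to be made is C9-S8 and the bond to be broken is C1-O7. As drawn, from left to right, this step is a [2,3] rearrangement of a propargyl sulfinate to an allenyl sulfone. In the reactant, S8 is drawn as a stereocentre and carries an ethyl group, a terminal oxygen and O7. O7 links S8 to the methylene carbon C1, and C1 is bonded to C3, one carbon of the triple bond between C3 and C9. C9 bears a tert-butyl group and stands at the end of the chain that starts at S8 and runs through O7, C1 and C3. The reacting atoms S8, O7, C1, C3 and C9 form a ring of five atoms at the saddle point. In the product, C9-S8 is the new bond and O7-S8 rises to a double bond, leaving S8 with two doubly bonded oxygens, the ethyl group and C9. C3-C1 rises to a double bond, and C9-C3 is a double bond in place of the triple bond. C1 is now a terminal methylene carbon, C3 has double bonds to both neighbours, and C9 bears the tert-butyl group and the sulfonyl sulfur. Barriers from the reactant at its lowest located minimum, in electronic energy, in the gas phase, on geometries optimised at B3LYP-D3(BJ)/def2-SVP. From B3LYP-D3(BJ)/def2-SVP to B3LYP-D3(BJ)/def2-TZVP this step's barrier goes from 31.9 kcal/mol to 26.5 kcal/mol: by -5.4 kcal/mol. Eight of ten of the 85 steps of its class computed alike show a move between -7.2 kcal/mol and -5.6 kcal/mol, with a median of -6.2 kcal/mol: this step lies over the upper end of that span. Take the barrier at B3LYP-D3(BJ)/def2-SVP of a next step computed alike and add the median of its class; the barrier at B3LYP-D3(BJ)/def2-TZVP should lie within 1.0 kcal/mol of that: in the class itself that held for eight of ten or more of the steps. This step's own barriers, 31.9 kcal/mol at B3LYP-D3(BJ)/def2-SVP and 26.5 kcal/mol at B3LYP-D3(BJ)/def2-TZVP, differ by 5.4 kcal/mol; counting the median in, the sum is 25.7 kcal/mol, the distance 0.8 kcal/mol: within the allowance; the allowance is the greater distance from the median to an end of the span, so a step past the end nearer the median may still lie within it. This step belongs to the 85 steps counted.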